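`CCOC(=O)[C:2]1=[CH:6][C@H:8]2CC[C@@H:4]1[C:7]2=[O:1]`

Note to self on this one: read the drawing properly before touching any energy. C7 is a carbonyl carbon, double-bonded to O1, and it is the one-atom bridge between C8 and C4. Those two are the ring-junction carbons, each with one hydrogen. Three bridges join them: C7 alone, a pair of methylene groups, and the pair C6 and C2. C2 and C6 share the one carbon-carbon double bond of the starting material. C2 carries the ethyl ester group and is bonded to C4. C6 carries one hydrogen and is bonded to C8. The ester group therefore stands on one end of that double bond, right next to a junction carbon.

The whole change: `CCOC(=O)[C:2]1=[CH:6][C@H:8]2CC[C@@H:4]1[C:7]2=[O:1]>>CCOC(=O)[C:2]1=[CH:4]CC[CH:8]=[CH:6]1.[C-:7]#[O+:1]`. On the product side the bridge is gone. The carbonyl carbon leaves with its oxygen as carbon monoxide, `[C-]#[O+]`, and what remains is `CCOC(=O)C1=CCCC=C1`, a six-membered ring with two carbon-carbon double bonds and the ester group still in place.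

Bookkeeping. C8-C7 breaks and C4-C7 breaks, two bonds lost from one carbon. C8-C6 rises to a double bond, C2-C4 rises to a double bond, and C6-C2 drops to a single bond. C7-O1 is drawn double in the reactant and triple in the product. The charges are IAO charges and the bond orders are of Wiberg's kind, in the IAO basis.

Three things are open. How high is the top of the path? Where along the stretch of bond change does the transition state lie? And how do the two breaking bonds, C8-C7 and C4-C7, go relative to each other?

For the energies: energies are given in electronic energy at B3LYP-D3(BJ)/def2-SVP in the gas phase, unless something else is named, and a barrier is counted from the minimum at the reactant end of the path.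

The atom to watch is C7, with its two bonds to the junction carbons C8 and C4. 2% into the stretch of the path in which the bonds change, the electronic energy at B3LYP-D3(BJ)/def2-SVP in the gas phase stands at 7.8 kcal/mol above the minimum at the reactant end of the path; C8-C7 is 1.69 Å long (bond order 0.82), C4-C7 is 1.57 Å long (0.89).

Next, the saddle point and the height of the path. The climb to it is a barrier in electronic energy above the minimum at the reactant end of the path at B3LYP-D3(BJ)/def2-SVP in the gas phase that comes to 31.9 kcal/mol. Beside it stands a barrier in electronic energy above the minimum at the reactant end of the path at ωB97M-V/def2-TZVP//B3LYP-D3(BJ)/def2-SVP in the gas phase that comes to 35.5 kcal/mol.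

Where on the path does this saddle point stand? The transition state comes at 51% of the stretch of the path in which the bonds change, and judged by how far the bond changes have come, the transition state is central.

Now the two breaking bonds, the third question. Along the path the bonds change in one stage. Bond by bond, C8-C7 reaches half of its change at 40% of the stretch of the path in which the bonds change, and C4-C7 reaches half of its change at 51% of that stretch.

Then on to the product end of the stretch, keeping the same two bonds to C7 in view, with the six-membered ring and carbon monoxide as the drawn destination. 96% into the stretch of the path in which the bonds change, the electronic energy at B3LYP-D3(BJ)/def2-SVP in the gas phase stands at 17.7 kcal/mol above the minimum at the reactant end of the path; C8-C7 is 2.68 Å long (bond order 0.05), C4-C7 is 2.55 Å long (0.07).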